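A: Start with `[CH2:1]=[C:4](/N=C\N)[N:2](C)[NH2:6]`. C4 is the inner carbon of a terminal double bond to the methylene carbon C1. It also carries N2 and an imine-type nitrogen, and that nitrogen leads on to a carbon with an amino group.

B: And N2?

A: N2 holds a methyl group and the amino nitrogen N6. H6 is one of the hydrogens on N6. In the product, `[H]/[N:6]=[N+:2](/C)[C-:4]([CH3:1])/N=C\N`, the former H6 sits on C1, which has turned into a methyl carbon.

B: So N6-H6 breaks and C1-H6 forms. What do the drawings show for the other bonds?

A: C4-C1 drops to a single bond. N2-N6 rises to a double bond. The product is drawn with a positive formal charge on N2 and a negative one on C4. The atoms H6, N6, N2, C4 and C1 make up a ring of five at the transition state.

B: What would one expect from that, with nothing but the structures in hand?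

A: The forecaster reasoned that a charge-separated product should lie above the neutral reactant in energy. It reasoned that the transition state would therefore be late. The forecaster thought that the hydrogen could not lie on a straight line between N6 and C1 in so small a ring. It also thought that taking a hydrogen off an amine nitrogen and putting it on a weakly basic alkene carbon should be costly in itself, though it was probably mistaken to call C1 weakly basic, since C1 is the electron-rich β carbon of an enamine. From these costs the forecaster inferred its figure for the barrier.

B: And the course of the transfer?

A: The forecaster pictured one hydrogen simply passing from one atom to the other. The two bonds to H6 should then change together, and the path should run in one stage with no plateau.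

B: Conventions, then, so that we can follow the path.

A: Here energies are given in electronic energy at B3LYP-D3(BJ)/def2-SVP in the gas phase, unless something else is named, and a barrier is counted from the minimum at the reactant end of the path. And by bond order is meant the Wiberg bond order in the IAO basis.

B: Where does H6 stand between N6 and C1 on the way up?

A: The calculation gives a point on the climb: 23% into the stretch of the path in which the bonds change, the electronic energy at B3LYP-D3(BJ)/def2-SVP in the gas phase stands at 17.1 kcal/mol above the minimum at the reactant end of the path; C1-H6 is 1.83 Å long (bond order 0.12), N6-H6 is 1.06 Å long (0.80).

B: Now look at the same two distances at the top of the path.

A: There, 54% into that stretch the energy stands at 35.3 kcal/mol; C1-H6 is 1.36 Å long (bond order 0.54), N6-H6 is 1.45 Å long (0.40).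

B: That is the saddle point?

A: Yes, the transition state comes at 54% of the stretch of the path in which the bonds change.

B: How high is it, then?

A: The calculation gives a barrier of 35.3 kcal/mol in electronic energy above the minimum at the reactant end of the path at B3LYP-D3(BJ)/def2-SVP in the gas phase. A single-point energy on the same geometries gives a barrier of 38.5 kcal/mol in electronic energy above the minimum at the reactant end of the path at ωB97M-V/def2-TZVP//B3LYP-D3(BJ)/def2-SVP in the gas phase.

B: How does that compare with the forecaster's figure?

A: On the height: the blind forecast of 36.0 kcal/mol for the barrier in electronic energy above the minimum at the reactant end of the path at B3LYP-D3(BJ)/def2-SVP in the gas phase came out 0.7 kcal/mol too high, which counts as a hit.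

B: And the place of the transition state?

A: On the position: the blind forecast that the transition state would be late does not hold: judged by how far the bond changes have come, the transition state is central.

B: What about the two bonds to H6?

A: The calculation locates each: N6-H6 reaches half of its change at 50% of the stretch of the path in which the bonds change, and C1-H6 reaches half of its change at 51% of that stretch. On the sequence: the blind forecast that the two bonds would change together along the path is left without a verdict here.

B: And the profile as a whole?

A: On the shape: the forecast that the path would run in one stage holds: the path has a single stage.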